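What happens in `CC[C:7]1=[C:5](OC)[CH2:8][S:4](=O)(=O)[CH2:1]1>>CC[C:7]([C:5](OC)=[CH2:8])=[CH2:1].O=[S:4]=O`, and how high is its barrier?

Let us begin with the groups on the reactant, `CC[C:7]1=[C:5](OC)[CH2:8][S:4](=O)(=O)[CH2:1]1`, and take the atoms one at a time. It is a five-membered ring of four carbons and one sulfur. S4 carries two oxygens as a sulfonyl group, and its two ring neighbours are the methylene carbons C1 and C8. Opposite the sulfur stand C5 and C7, joined by the one carbon-carbon double bond of the ring. C5 bears a methoxy group, and C7 bears an ethyl group. C8 is bonded to C5, and C1 is bonded to C7, so each methylene carbon sits between the sulfonyl group and one of the two substituted alkene carbons.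

Now walk across the arrow. Every atom on the left reappears on the right, and nothing is added. On the right, S4 stands alone with its two oxygens as sulfur dioxide, and the four carbons form an open chain running C1, C7, C5, C8. C8-S4 breaks, and C1-S4 breaks. Those are the two bonds that break, and no new bond forms. C8-C5 rises to a double bond, C7-C1 rises to a double bond, and C5-C7 drops to a single bond. No hydrogen moves: C1 and C8 are methylene carbons on both sides of the arrow, now as the two ends of a diene. The methoxy group stays on C5 and the ethyl group stays on C7, so the two groups end up on the inner carbons of that diene. All five changes belong to one step, with one transition state between the ring and the two products.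

Next comes the height of that step.

Energies are electronic, at B3LYP-D3(BJ)/def2-SVP; the barrier is counted from the minimum at the reactant end of the path; each number in a solvent rests on single points at the gas-phase geometries and is set against the gas phase; 0.5 kcal/mol or less counts as about the same. For the loss of sulfur dioxide from this ring, the calculation finds a barrier of 16.6 kcal/mol in the gas phase. With the conductor-like model, acetonitrile raises the barrier by 0.3 kcal/mol; toluene raises it by 0.3 kcal/mol: both count as about the same as in the gas phase. Both oxygens stay on S4 throughout the step. With SMD, acetonitrile raises the barrier by 0.5 kcal/mol; toluene raises it by 0.5 kcal/mol: both count as about the same as in the gas phase. The conductor-like model and SMD lie within 0.5 kcal/mol of each other in the barrier, for each solvent. Charges are IAO charges. The labelled atoms are the five ring atoms of the reactant as drawn, C1, S4, C5, C7 and C8, where C8-S4 and C1-S4 break, C8-C5 and C7-C1 rise to double bonds, and C5-C7 drops to a single bond. At the transition state the labelled atoms bear 0.54 e less charge, signs aside, than at the reactant end of the path. Take 100 steps computed alike whose labelled atoms bear over 0.10 e less charge, signs aside, at the transition state: acetonitrile in the conductor-like model lowers the barrier in 31 of them, leaves it about the same in 36 and raises it in 33; this step is among the 36 with about the same barrier; in SMD acetonitrile leaves this step's barrier about the same. This step's gas-phase barrier is better taken from ωB97M-V/def2-TZVP, which on the same geometries gives 30.9 kcal/mol.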